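`C[C:1]1([OH:7])C(N)=[CH:4]1.N[N:2]=[O:6]`

Let us draw the ring in which the bonds change: at the saddle point the reacting atoms close a ring of six, C1, C4, N2, O6, H7 and O7. We start from `C[C:1]1([OH:7])C(N)=[CH:4]1` and `N[N:2]=[O:6]` and end at `C[C:1](/C(N)=[CH:4]\[N:2](N)[OH:6])=[O:7]`.

We read the changes off the drawings. C4 is a ring carbon of the three-membered carbocycle, and N2 is the nitrogen that carries the double bond to O6. The bond N2-C4 forms. The ring bond C1-C4 breaks, so the small ring opens. The hydroxyl hydrogen H7 moves across: O7-H7 breaks and O6-H7 forms. C1-O7 rises to a double bond, which gives the ketone of the product, and N2-O6 drops to a single bond.

Now we need an energy, and an energy needs a convention. For everything we write on the board, the level is B3LYP-D3(BJ)/def2-SVP in the gas phase and the energies are given in electronic energy, unless something else is named; a barrier is counted from the separated molecules.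

The saddle point and the minima on both sides were optimised at that level only; the other levels are single points on those structures. How much does the barrier move when we take the dispersion term away? How much does it move when we go over to the other level, and in which direction?

We take the shifts ahead of the barriers. The calculation gives that at B3LYP-D3(BJ)/def2-SVP, in electronic energy, the D3(BJ) dispersion term lowers the barrier, counted from the separated molecules, by 5.7 kcal/mol. For the second change of level, the calculation gives that set against B3LYP-D3(BJ)/def2-SVP, ωB97M-V/def2-TZVP//B3LYP-D3(BJ)/def2-SVP raises the barrier, counted from the separated molecules, by 11.3 kcal/mol, both in electronic energy in the gas phase.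

Then the barriers themselves, in the same order of levels: the calculation gives that with the saddle point and the minima on both sides kept as optimised at B3LYP-D3(BJ)/def2-SVP, the barrier in electronic energy above the separated molecules in the gas phase comes to 31.8 kcal/mol at B3LYP-D3(BJ)/def2-SVP, 37.6 kcal/mol at B3LYP/def2-SVP and 43.2 kcal/mol at ωB97M-V/def2-TZVP.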